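`CC(=O)OC[N+:9]([BH-:5](C)C)=[CH2:3]>>CC(=O)OC[N:9]([B:5](C)C)[CH3:3]`

`C[Si](C)(C)C[N+:9]([BH-:5](C)C)=[CH2:3]>>C[Si](C)(C)C[N:9]([B:5](C)C)[CH3:3]`

Taken from left to right as drawn, the one reaction is a hydride shift from boron to carbon in the Lewis adduct of a borane and an imine and so is the other.

The acetoxymethyl member and the (trimethylsilyl)methyl member both have one molecule on each side, and in both the nitrogen atom N9 is bonded to the boron atom B5 and the carbon atom C3, while B5 carries two methyl groups. On the left-hand side of each reaction, C3 is a terminal methylene carbon joined to N9 by a double bond, and B5 bears the hydrogen atom H5 as its fourth substituent; N9 carries a formal positive charge and B5 a formal negative charge. On the right-hand side, C3 is the carbon of a methyl group on N9, B5 has three substituents, and both formal charges are absent. The right-hand side has the new bond H5-C3; the bond B5-H5 is gone, and C3-N9 drops to a single bond. The one group that is changed stands directly on N9 on both sides, next to C3 and B5. In the acetoxymethyl member it is a methylene carbon carrying an acetoxy group; in the (trimethylsilyl)methyl member it is a methylene carbon carrying a trimethylsilyl group.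

What is compared throughout is the electronic reaction energy at B3LYP-D3(BJ)/def2-SVP; the same structures, those optimised in the gas phase, are used in both media; reaction energies are ranked with their signs, the more negative being the lower, and not ranked at 1.0 kcal/mol or less apart; right-hand side less left-hand side, taken between the reactant and the product, each at its lowest located minimum: that is either member's reaction energy.

In the gas phase the reaction energy of the acetoxymethyl member is -39.8 kcal/mol and that of the (trimethylsilyl)methyl member -31.8 kcal/mol, so that the acetoxymethyl member lies 8.0 kcal/mol lower.

The acetoxymethyl member has a reaction energy of -37.0 kcal/mol in a conductor-like polarizable continuum model of toluene, the (trimethylsilyl)methyl member one of -29.6 kcal/mol: a difference of 7.4 kcal/mol, and the acetoxymethyl member lies lower.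

The difference, the (trimethylsilyl)methyl member's reaction energy less the acetoxymethyl member's, is itself a reaction energy: that of a formal exchange, the (trimethylsilyl)methyl member's reaction run forwards and the acetoxymethyl member's run backwards.

Putting the conductor-like model of toluene in place of the gas phase shifts the acetoxymethyl member's reaction energy by +2.8 kcal/mol and the (trimethylsilyl)methyl member's by +2.2 kcal/mol; the difference reads +8.0 kcal/mol in the gas phase and +7.4 kcal/mol in the conductor-like model of toluene and so changes by 0.6 kcal/mol.

For 115 pairs from 80 reactions of the class, the median sizes are 3.0 kcal/mol for the shift of a reaction energy and 0.4 kcal/mol for the change of a difference; in eight pairs out of ten the change stays at 0.6 kcal/mol or less; a lower member can be named in the gas phase in 79 pairs: in the conductor-like model of toluene the same member is lower in 72, the other in none, and the call is too close in 7; this pair was itself counted.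

In the case of one more pair from this class, no correction is applied: the difference in the gas phase is taken over in the conductor-like model of toluene, and eight times out of ten that misses by 0.6 kcal/mol or less; of the 79 ranked pairs the ranking survives in 72; the 0.4 kcal/mol of a difference compares with 3.0 kcal/mol for a reaction energy on its own: at least double; the 0.6 kcal/mol reflects how the differences scatter, not how accurate the continuum model is.

Held against that rule, this pair's difference changes by 0.6 kcal/mol, within the rule's 0.6 kcal/mol; the acetoxymethyl member stays the lower member, in the gas phase and in the conductor-like model of toluene.

How often such an estimate holds was counted on some computed cases of the class; for further cases it may hold less often.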